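A: Start at the reactant end of the path, with the anion `CC(=O)OCc1c[c:9]2c(cc1F)[c:5]([C:6](=[O:4])[O-:1])[n:7][o:2]2`. A five-membered ring holding one nitrogen and one oxygen is fused to a six-membered carbon ring. That carbon ring carries a fluorine and an acetoxymethyl group. The carboxylate group is bonded to the five-membered ring.

B: Which atoms should I keep my eye on?

A: C6 is the carboxylate carbon, with O1 and O4 on it, and it is joined to the ring carbon C5. C5 is joined to N7, N7 to O2, and O2 to C9, a carbon of the six-membered ring. The negative charge is drawn on O1.

B: And the step itself?

A: As drawn, it is `CC(=O)OCc1c[c:9]2c(cc1F)[c:5]([C:6](=[O:4])[O-:1])[n:7][o:2]2>>CC(=O)OCc1c[c:9]([O-:2])c([C:5]#[N:7])cc1F.[C:6](=[O:4])=[O:1]`.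

B: What has to give way in that drawing?

A: Two bonds break, C6-C5 and N7-O2. C6 leaves with O1 and O4 as carbon dioxide, `O=C=O`. C5 and N7 remain as the cyano group of `CC(=O)OCc1c[c:9]([O-:2])c([C:5]#[N:7])cc1F`, and O2 stays on C9, now carrying the negative charge. The acetoxymethyl group and the fluorine stand on the ring at both ends of the arrow. The step drawn here, read from left to right, is a Kemp decarboxylation, in which a 1,2-benzisoxazole-3-carboxylate loses carbon dioxide as the N-O bond breaks, drawn as one step.

B: On what footing do we follow the path?

A: Here the level is B3LYP-D3(BJ)/ma-def2-SVP (with p functions on hydrogen) in a conductor-like polarizable continuum model of acetonitrile, energies are told in electronic energy and a barrier is measured from the minimum at the reactant end of the path, save where something else is named; the geometries were optimised in that medium too. Bond orders are Wiberg bond orders in the IAO basis and charges are IAO charges.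

B: What do C6-C5 and N7-O2 look like on the climb?

A: On the climb, once 26% of the stretch of the path in which the bonds change lies behind, the electronic energy at B3LYP-D3(BJ)/ma-def2-SVP (with p functions on hydrogen) in a conductor-like polarizable continuum model of acetonitrile has come to 14.0 kcal/mol above the minimum at the reactant end of the path; C6-C5 measures 1.62 Å (bond order 0.78), N7-O2 measures 1.77 Å (0.75).

B: Where does the transition state lie?

A: The transition state lies at 56% of the stretch of the path in which the bonds change.

B: How high does it stand?

A: The calculation gives a 21.0 kcal/mol barrier in electronic energy above the minimum at the reactant end of the path at B3LYP-D3(BJ)/ma-def2-SVP (with p functions on hydrogen) in a conductor-like polarizable continuum model of acetonitrile. Beside it stands a 28.9 kcal/mol barrier in electronic energy above the minimum at the reactant end of the path at ωB97M-V/def2-TZVP//B3LYP-D3(BJ)/ma-def2-SVP (with p functions on hydrogen) in a conductor-like polarizable continuum model of acetonitrile.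

B: Do C6-C5 and N7-O2 change together or one after the other?

A: Along the path N7-O2 changes before C6-C5.

B: Where do C6-C5 and N7-O2 stand on the far side of the transition state?

A: On the descent, once 99% of the stretch of the path in which the bonds change lies behind, the electronic energy at B3LYP-D3(BJ)/ma-def2-SVP (with p functions on hydrogen) in a conductor-like polarizable continuum model of acetonitrile has come to 4.9 kcal/mol above the minimum at the reactant end of the path; C6-C5 measures 2.29 Å (bond order 0.07), N7-O2 measures 2.51 Å (0.05). From the point at 99% of that stretch the energy has 27.9 kcal/mol yet to fall to the minimum at the product end of the path. The step has a reaction energy of -23.0 kcal/mol in electronic energy between the minima at the two ends of the path at B3LYP-D3(BJ)/ma-def2-SVP (with p functions on hydrogen) in a conductor-like polarizable continuum model of acetonitrile.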